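`C[C@H:5]1[CH:4]=[C:7](c2cc(F)cc(F)c2)[CH2:3][C:1]1=[O:9]>>C/[CH:5]=[CH:4]/[C:7](c1cc(F)cc(F)c1)=[CH2:3].[C-:1]#[O+:9]`

`C[C@H:5]1[CH:4]=[C:7](C=O)[CH2:3][C:1]1=[O:9]>>C/[CH:5]=[CH:4]/[C:7](C=O)=[CH2:3].[C-:1]#[O+:9]`

As drawn, from left to right, either reaction is a cheletropic loss of carbon monoxide from a cyclic ketone to a diene.

One change between the two structures: C7 carries a 3,5-difluorophenyl ring in the 3,5-difluorophenyl member and a formyl group in the formyl member. Everything else in the two drawings is identical. Each reactant is a five-membered ring made of C1, C3, C7, C4 and C5. C1 is the ketone carbon, double-bonded to O9. C3 is a ring methylene between C1 and C7. C4-C7 is the ring double bond. C5 joins C4 to C1, carries the methyl group and is a stereocentre.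

Both reactions break the same two bonds, C5-C1 and C3-C1, and the drawing shows no new link between atoms. C1 leaves the ring with O9 as carbon monoxide, drawn with a triple bond, a negative charge on C1 and a positive charge on O9. Among the four ring atoms left behind, C4-C7 drops to a single bond, while C5-C4 and C7-C3 each rise to a double bond.

The changed group sits on C7, which is an end of neither breaking bond. C7 is next to C3, and C3 is one end of C3-C1.

The other product is an open-chain diene. C3 is its terminal methylene, C7 is an inner diene carbon bearing the changed group, and the double bond at C5 is drawn trans.

Two barriers that lie 1.0 kcal/mol or less apart count as too close to call; each structure is the one optimised in the gas phase, and the solvent model is laid on it by a single point; the numbers compared are electronic energies at B3LYP-D3(BJ)/def2-SVP; for either member a barrier is the height above the reactant at its lowest located minimum.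

In the gas phase the barrier is 52.7 kcal/mol for the 3,5-difluorophenyl member and 49.6 kcal/mol for the formyl member; between the two lies a gap of 3.1 kcal/mol, the formyl member being the lower.

The 3,5-difluorophenyl member's barrier stands at 53.9 kcal/mol and the formyl member's at 50.6 kcal/mol in a conductor-like polarizable continuum model of toluene: the two lie 3.3 kcal/mol apart, and the formyl member has the lower barrier.

From the gas phase to the conductor-like model of toluene the 3,5-difluorophenyl member's barrier moves by +1.2 kcal/mol and the formyl member's by +1.0 kcal/mol: the gap (the formyl member's barrier less the 3,5-difluorophenyl member's) goes from -3.1 kcal/mol to -3.3 kcal/mol and so moves by 0.2 kcal/mol.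

With 320 pairs of 264 reactions of this class counted, the same change of medium moves a barrier by 1.1 kcal/mol in the median and a pair's gap by 0.1 kcal/mol, sizes without sign; eight of ten gaps move by 0.3 kcal/mol or less; 131 of the pairs have a gap that is called in the gas phase: in the conductor-like model of toluene the order is kept in 122 of these, turned round in none and too close to call in 9; the count holds this pair too.

For a further pair of this class, carry the gap over from the gas phase to the conductor-like model of toluene unchanged and allow 0.3 kcal/mol, which covers eight cases of ten; the barriers themselves move at least twice as far: 1.1 kcal/mol in the median against 0.1 kcal/mol; the 0.3 kcal/mol comes from the spread of the gaps' moves and holds nothing of the error of the continuum model.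

Worked on this pair: a move of 0.2 kcal/mol, within the 0.3 kcal/mol that eight of ten keep; the order of the two holds, with the formyl member the lower in the gas phase as in the conductor-like model of toluene.

How often such an estimate holds was counted on some computed cases of the class; for further cases it may hold less often.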